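`CCC[C@@:5]1(C)[CH2:6][C:4](=O)[O:2]1`

As the group on C5 of a four-membered lactone ring is varied, which other quantity changes along with the barrier to the loss of carbon dioxide?

All twelve members undergo one reaction, and the propyl member serves as the example: `CCC[C@@:5]1(C)[CH2:6][C:4](=O)[O:2]1>>CCC[C:5](C)=[CH2:6].O=[C:4]=[O:2]`. The ring of the reactant holds four atoms, which run C5, C6, C4, O2 and back to C5, and C4 also carries a carbonyl oxygen outside the ring. C6-C4 breaks and C5-O2 breaks, and these two bonds are opposite edges of the ring. The other two ring bonds survive: C6-C5 rises to a double bond in the alkene, and O2-C4 rises to a double bond in carbon dioxide. One molecule therefore becomes two, an alkene that keeps C5 and C6 and a carbon dioxide that keeps C4 and O2.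

The reacting atoms are the same throughout. C6 is a methylene in every member, and C5 always carries a methyl group. The second group on C5 is what varies, and it stands directly on the carbon that is bonded to O2 in the ring and ends up in the new double bond. Three members join this group to C5 through a carbon outside any ring. In the propyl member that carbon starts a chain of three carbons; in `C[C@@]1(C(F)(F)F)CC(=O)O1`, the trifluoromethyl member, it bears three fluorine atoms; in `CC(C)(C)OC(=O)[C@@]1(C)CC(=O)O1`, the tert-butoxycarbonyl member, it is the carbonyl carbon of an ester group. The other nine members join it through a six-membered ring. Five of these carry one group opposite the point of attachment: 4-fluorophenyl, 4-chlorophenyl, 4-bromophenyl, 4-nitrophenyl and 4-acetylphenyl. The 2-fluorophenyl member has its fluorine next to the point of attachment, and the 3,5-difluorophenyl member has two fluorine atoms, one on each side of the ring. In `C[C@]1(c2c(F)c(F)c(F)c(F)c2F)CC(=O)O1`, the pentafluorophenyl member, fluorine occupies all five free ring carbons. In `C[C@@]1(c2ccncc2)CC(=O)O1`, the 4-pyridyl member, a ring nitrogen stands opposite the point of attachment.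

How high is the barrier across these groups? The level is ωB97M-V/def2-TZVP//B3LYP-D3(BJ)/def2-SVP in the gas phase and the energies are given in electronic energy, unless something else is named; a barrier is counted from the reactant at its lowest located minimum. For the two members with a saturated carbon on C5, the barrier in electronic energy above the reactant at its lowest located minimum at ωB97M-V/def2-TZVP//B3LYP-D3(BJ)/def2-SVP in the gas phase for the propyl member, 38.0 kcal/mol, is lower than that for the trifluoromethyl member, 45.3 kcal/mol. The ester group on C5 comes out with a barrier for the tert-butoxycarbonyl member of 41.0 kcal/mol in electronic energy above the reactant at its lowest located minimum at ωB97M-V/def2-TZVP//B3LYP-D3(BJ)/def2-SVP in the gas phase. Among the rings with a halogen, the barrier in electronic energy above the reactant at its lowest located minimum at ωB97M-V/def2-TZVP//B3LYP-D3(BJ)/def2-SVP in the gas phase for the 4-chlorophenyl member, 37.3 kcal/mol, and that for the 4-fluorophenyl member, 36.6 kcal/mol, are about the same. A second pair of rings with halogens gives a further comparison: the barrier in electronic energy above the reactant at its lowest located minimum at ωB97M-V/def2-TZVP//B3LYP-D3(BJ)/def2-SVP in the gas phase for the 4-bromophenyl member, 37.5 kcal/mol, is lower than that for the 3,5-difluorophenyl member, 39.3 kcal/mol. Next, the ring with the acetyl group stands beside the ring with five fluorine atoms: the barrier in electronic energy above the reactant at its lowest located minimum at ωB97M-V/def2-TZVP//B3LYP-D3(BJ)/def2-SVP in the gas phase for the 4-acetylphenyl member, 38.5 kcal/mol, is lower than that for the pentafluorophenyl member, 40.5 kcal/mol. For the ring with fluorine beside the point of attachment and the ring with the nitro group, the barrier in electronic energy above the reactant at its lowest located minimum at ωB97M-V/def2-TZVP//B3LYP-D3(BJ)/def2-SVP in the gas phase for the 2-fluorophenyl member, 39.9 kcal/mol, and that for the 4-nitrophenyl member, 39.4 kcal/mol, are about the same. The ring with the nitrogen atom has a barrier for the 4-pyridyl member of 39.5 kcal/mol in electronic energy above the reactant at its lowest located minimum at ωB97M-V/def2-TZVP//B3LYP-D3(BJ)/def2-SVP in the gas phase. The whole set covers a range of 8.7 kcal/mol between the lowest and the highest value of the barrier in electronic energy above the reactant at its lowest located minimum at ωB97M-V/def2-TZVP//B3LYP-D3(BJ)/def2-SVP in the gas phase in the series.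

How far have the two breaking bonds come at the top of the barrier? By bond order is meant the Wiberg bond order in the IAO basis, by charge the IAO charge, at B3LYP-D3(BJ)/def2-SVP. On average the two breaking bonds stand at 60% of their change in bond order at the transition state of the propyl member, and the transition state of the propyl member is central. On average the two breaking bonds stand at 61% of their change in bond order at the transition state of the trifluoromethyl member, and the transition state of the trifluoromethyl member is late.

Which of the two bonds has come further, and how evenly do they change? At the transition state of the trifluoromethyl member, C6-C4 is less advanced than C5-O2, with a synchronicity of 0.74 at the transition state of the trifluoromethyl member. At the transition state of the 4-fluorophenyl member, C6-C4 is less advanced than C5-O2, with a synchronicity of 0.51 at the transition state of the 4-fluorophenyl member.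

The next quantity is the charge on C5, the atom that carries the varied group. In rising order of the charge on C5 at the transition state: the trifluoromethyl member, 0.20 e, and the tert-butoxycarbonyl member, 0.21 e, about the same; the 2-fluorophenyl member, 0.24 e, and the 3,5-difluorophenyl member, 0.24 e, and the 4-acetylphenyl member, 0.24 e, and the 4-bromophenyl member, 0.24 e, and the 4-chlorophenyl member, 0.24 e, and the 4-fluorophenyl member, 0.24 e, and the 4-nitrophenyl member, 0.24 e, and the pentafluorophenyl member, 0.24 e, and the 4-pyridyl member, 0.25 e, about the same; the propyl member, 0.28 e.

Does the barrier go along with the charge on C5 at the transition state?

Among the twelve members, in twenty-four of the twenty-five pairs that differ in both, the lower barrier in electronic energy above the reactant at its lowest located minimum at ωB97M-V/def2-TZVP//B3LYP-D3(BJ)/def2-SVP in the gas phase goes with the more positive charge on C5 at the transition state, in the other one with the less positive; in twenty-two further pairs the barrier differs though that charge does not.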